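Start with the groups on the reacting atoms. On the nitrile sulfide `COC(=O)C[C:2]#[N+:8][S-:4]`, C2 carries a methylene group that leads to a methyl ester, and the same carbon is tied by a triple bond to N8. N8 bears the formal positive charge, and S4, the terminal atom on it, bears the formal negative charge. On the alkene `CO[C:5](C)=[CH2:1]`, C5 carries a methyl group and a methoxy group, while C1 is a plain methylene end with two hydrogens. So one alkene carbon has no hydrogen at all and the other has only hydrogen on it. The step as drawn is `COC(=O)C[C:2]#[N+:8][S-:4].CO[C:5](C)=[CH2:1]>>COC(=O)C[C:2]1=[N:8][S:4][CH2:1][C@:5]1(C)OC`.

The step drawn here, read from left to right, is a 1,3-dipolar cycloaddition of a nitrile sulfide to an alkene.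

The product holds a five-membered ring with sulfur and nitrogen side by side, and it carries no formal charges. C2-C5 forms and S4-C1 forms, which places S4 on the methylene end C1 and ties C2 to the carbon with the methyl and methoxy groups. C5-C1 drops to a single bond. C2-N8 is drawn as a triple bond on the left of the arrow and as a double bond on the right. C5 now has four neighbours other than hydrogen: the methyl carbon, the methoxy oxygen, C1 and C2. The ester side chain stays on C2.

A chemist looking at this drawing wants to know how high the climb is and how the new bonds come in. What follows is electronic energy at B3LYP-D3(BJ)/def2-SVP in the gas phase wherever nothing else is named, with each barrier counted from the complex of the two partners. Bond orders are Wiberg bond orders in the IAO basis and charges are IAO charges.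

Where does the transition state lie? The transition state lies at 37% of the stretch of the path in which the bonds change. The atoms to watch there are C2 and C5, and S4 and C1. 37% into the stretch of the path in which the bonds change, the electronic energy at B3LYP-D3(BJ)/def2-SVP in the gas phase stands at 20.8 kcal/mol above the complex of the two partners; C2-C5 is 2.19 Å long (bond order 0.31), S4-C1 is 2.68 Å long (0.31).

How high is the climb? This path has a barrier in electronic energy above the complex of the two partners at B3LYP-D3(BJ)/def2-SVP in the gas phase that comes to 20.8 kcal/mol. Beside it stands a barrier in electronic energy above the complex of the two partners at ωB97M-V/def2-TZVP//B3LYP-D3(BJ)/def2-SVP in the gas phase that comes to 23.6 kcal/mol.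

How far have the bond changes come at the saddle point? Judged by how far the bond changes have come, the transition state is early.

Do C2-C5 and S4-C1 change together or one after the other? C2-C5 reaches half of its change at 48% of the stretch of the path in which the bonds change, and S4-C1 reaches half of its change at 50% of that stretch.

How many stages does the path have? The path runs in one stage.

Next, look once more at C2-C5 and S4-C1. 75% into the stretch of the path in which the bonds change, the electronic energy at B3LYP-D3(BJ)/def2-SVP in the gas phase stands at 2.9 kcal/mol above the complex of the two partners; C2-C5 is 1.73 Å long (bond order 0.81), S4-C1 is 2.40 Å long (0.77). The point at 75% of that stretch is not the path's end: its energy stands 31.0 kcal/mol above the minimum at the product end of the path. The step as a whole has a reaction energy of -28.1 kcal/mol in electronic energy between the minima at the two ends of the path at B3LYP-D3(BJ)/def2-SVP in the gas phase. B3LYP-D3(BJ)/def2-SVP puts this step's reaction energy too high: on the same geometries ωB97M-V/def2-TZVP gives -38.5 kcal/mol.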